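I begin with the bonds, and I read them off `[H]/N=[N:7]\[C:2](O)(/C(N)=N\[H])[O:9][CH3:3]>>[H]/N=[N:7]/[CH3:3].[H]/N=C(/N)[C:2](O)=[O:9]`. C3-N7 forms. C3-O9 breaks. N7-C2 breaks. C2-O9 rises to a double bond. So the methyl group, C3, leaves O9 and ends up on N7. I check the left side. C2 carries four neighbours: N7, O9, a hydroxyl oxygen and a carbon that bears two nitrogens. I check the right side. N7 keeps its double bond to the other nitrogen and now holds C3, as in `[H]/N=N/C`. C2 keeps the hydroxyl group and that carbon, as in `[H]/N=C(/N)C(=O)O`. One molecule has become two.

The saddle point and the minima on both sides were optimised at B3LYP-D3(BJ)/def2-SVP. At the saddle point the reacting atoms C2, O9, C3 and N7 form a ring of four atoms. Every other level here is a single point on those geometries. I have three questions. How high is this barrier? How far does the number differ from level to level? And what happens to the reaction energy?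

I settle the convention now: barriers are counted from the minimum at the reactant end of the path; unless something else is named they are given in electronic energy, in the gas phase, at B3LYP-D3(BJ)/def2-SVP. I start at the geometry's own level, where this methyl shift has a barrier of 53.3 kcal/mol in electronic energy above the minimum at the reactant end of the path at B3LYP-D3(BJ)/def2-SVP in the gas phase. The next single point yields a barrier of 53.6 kcal/mol in electronic energy above the minimum at the reactant end of the path at B3LYP/def2-SVP//B3LYP-D3(BJ)/def2-SVP in the gas phase. Then I change both functional and basis set, and the calculation gives a barrier of 61.2 kcal/mol in electronic energy above the minimum at the reactant end of the path at M06-2X/def2-TZVP//B3LYP-D3(BJ)/def2-SVP in the gas phase. I keep that basis set for the last functional, which brings a barrier of 58.2 kcal/mol in electronic energy above the minimum at the reactant end of the path at ωB97M-V/def2-TZVP//B3LYP-D3(BJ)/def2-SVP in the gas phase.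

Now I turn to the two ends of the path, in the same order. The geometry's own level has a reaction energy in electronic energy between the minima at the two ends of the path at B3LYP-D3(BJ)/def2-SVP in the gas phase that comes to -21.7 kcal/mol. The next single point has a reaction energy in electronic energy between the minima at the two ends of the path at B3LYP/def2-SVP//B3LYP-D3(BJ)/def2-SVP in the gas phase that comes to -23.1 kcal/mol. After it I write down a reaction energy in electronic energy between the minima at the two ends of the path at M06-2X/def2-TZVP//B3LYP-D3(BJ)/def2-SVP in the gas phase that comes to -17.8 kcal/mol. The final entry is a reaction energy in electronic energy between the minima at the two ends of the path at ωB97M-V/def2-TZVP//B3LYP-D3(BJ)/def2-SVP in the gas phase that comes to -19.6 kcal/mol.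

I go back to the barrier and take the shifts one at a time, in the order I used. Set against B3LYP-D3(BJ)/def2-SVP, B3LYP/def2-SVP//B3LYP-D3(BJ)/def2-SVP moves the barrier, counted from the minimum at the reactant end of the path, by 0.3 kcal/mol, which counts as about the same, both in electronic energy in the gas phase. Set against B3LYP-D3(BJ)/def2-SVP, M06-2X/def2-TZVP//B3LYP-D3(BJ)/def2-SVP raises the barrier, counted from the minimum at the reactant end of the path, by 7.9 kcal/mol, both in electronic energy in the gas phase. Set against B3LYP-D3(BJ)/def2-SVP, ωB97M-V/def2-TZVP//B3LYP-D3(BJ)/def2-SVP raises the barrier, counted from the minimum at the reactant end of the path, by 4.9 kcal/mol, both in electronic energy in the gas phase.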